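As drawn, `O=[CH:8][CH:6]=[O:4]` is two aldehyde groups joined carbon to carbon. C6 carries the hydrogen H6 and a double bond to O4. Its neighbour C8 carries a hydrogen of its own and a carbonyl oxygen. Nothing else sits on the reacting atoms.

What must happen to reach `[O+:4]#[C-:6]` and `O=[CH2:8]`? H6 leaves C6, so C6-H6 breaks. H6 ends on the neighbouring carbon, where C8-H6 forms. The link between the two carbons, C8-C6, breaks. C6, C8 and H6 are the three atoms of the ring at the transition state.

What would one expect from the structures alone? The forecaster reasoned that H6 has to bridge the two carbons while it is handed over. It reasoned that the carbon-carbon link therefore could not let go until the hydrogen had arrived, so C8-H6 should change before C8-C6. The forecaster pictured the hydrogen midway between the carbons at the saddle point, and it thought that this should make the transition state central. The forecaster argued that an aldehyde hydrogen must be pulled off with only partial payback from the new bond and with nothing placed to assist the transfer, so the climb should be costly. It expected one continuous stage with no plateau on the way.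

Two conventions come before any number. For energies, the level is B3LYP-D3(BJ)/def2-SVP in the gas phase and the energies are given in electronic energy, unless something else is named; a barrier is counted from the minimum at the reactant end of the path. For the bonds, the charges are IAO charges and the bond orders are of Wiberg's kind, in the IAO basis.

Where do the three atoms stand on the way up? The thing to look at is the distance between the two carbons, set against the position of H6. In the calculation, 25% into the stretch of the path in which the bonds change, the electronic energy at B3LYP-D3(BJ)/def2-SVP in the gas phase stands at 44.8 kcal/mol above the minimum at the reactant end of the path; C8-H6 is 2.52 Å long (bond order 0.02), C6-H6 is 1.11 Å long (0.90), C8-C6 is 2.08 Å long (0.63).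

Where along this stretch is the top? The transition state lies at 44% of the stretch of the path in which the bonds change. On its character, the blind forecast that the transition state would be central does not hold: judged by how far the bond changes have come, the transition state is early.

How do the three bonds compare there? At the transition state, C8-H6 is less advanced than C8-C6, and C8-C6 is further along than C6-H6 at the transition state.

Now the sequence along the whole path. The blind forecast that C8-H6 would change before C8-C6 along the path is one that the numbers lean against: they put C8-C6 ahead, though not by enough on every measure for a firm call.

What remains on the product side of the top? Look at which carbon H6 belongs to, and at what is left between C8 and C6. The computed path shows that 75% into the stretch of the path in which the bonds change, the electronic energy at B3LYP-D3(BJ)/def2-SVP in the gas phase stands at 20.3 kcal/mol above the minimum at the reactant end of the path; C8-H6 is 1.11 Å long (bond order 0.76), C6-H6 is 1.56 Å long (0.16), C8-C6 is 2.42 Å long (0.11).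

Does the path pause anywhere between its two ends? The blind forecast that the path would run in one stage holds: the path has a single stage.

How high is the top? The geometry's own level yields a 76.1 kcal/mol barrier in electronic energy above the minimum at the reactant end of the path at B3LYP-D3(BJ)/def2-SVP in the gas phase. Single-point energies on the same structures yield a 78.4 kcal/mol barrier in electronic energy above the minimum at the reactant end of the path at ωB97M-V/def2-TZVP//B3LYP-D3(BJ)/def2-SVP in the gas phase. As for the height, the blind forecast of 56.0 kcal/mol for the barrier in electronic energy above the minimum at the reactant end of the path at B3LYP-D3(BJ)/def2-SVP in the gas phase came out 20.1 kcal/mol too low.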